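The question: how high is the barrier of the step `O=[C:4]1[O:1][C@@H:10]2[CH:9]=[CH:8][C@@:11]1(C(F)(F)F)[C:3](c1cccs1)=[CH:6]2>>O=[C:4]=[O:1].FC(F)(F)[c:11]1[cH:8][cH:9][cH:10][cH:6][c:3]1-c1cccs1`, and where does it lead? C11 carries the trifluoromethyl group, and its neighbour C3 carries the thienyl ring. C10 carries a hydrogen and the ring oxygen O1. The carbonyl carbon C4 links O1 to C11, so a lactone bridge spans the six-membered carbon ring made of C3, C6, C10, C9, C8 and C11. That ring holds two double bonds, C8-C9 and C3-C6. The drawn bonds that break are C11-C4 and C10-O1. Carbon dioxide leaves, and the six ring carbons remain as a benzene ring with the trifluoromethyl and thienyl groups on neighbouring carbons.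

The step drawn here, read from left to right, is a retro-Diels-Alder loss of carbon dioxide from the bicyclic adduct of a 2-pyrone and an alkyne.

The forecaster reasoned that a benzene ring and a very stable small molecule should make the step run downhill even in electronic energy. The forecaster expected the growing benzene ring to be felt at the saddle point already and to lower the barrier. The forecaster assumed that the thienyl and trifluoromethyl groups would add some stabilisation of the partial charges at the breaking bonds.

What follows is electronic energy at ωB97M-V/def2-TZVP on geometries from B3LYP-D3(BJ)/def2-SVP in the gas phase wherever nothing else is named, with each barrier counted from the reactant at its lowest located minimum. The climb to the saddle point comes out as a barrier of 18.9 kcal/mol in electronic energy above the reactant at its lowest located minimum at ωB97M-V/def2-TZVP//B3LYP-D3(BJ)/def2-SVP in the gas phase. The blind forecast of 28.0 kcal/mol for the barrier in electronic energy above the reactant at its lowest located minimum at ωB97M-V/def2-TZVP//B3LYP-D3(BJ)/def2-SVP in the gas phase lies 9.1 kcal/mol over the calculated value.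

A second starting point enters next. This zero of the count gives a barrier of 18.8 kcal/mol in electronic energy above the minimum at the reactant end of the path at ωB97M-V/def2-TZVP//B3LYP-D3(BJ)/def2-SVP in the gas phase.

Now the level of theory. Keeping the structures of the saddle point and of the minima on both sides as B3LYP-D3(BJ)/def2-SVP gave them, the barrier in electronic energy above the reactant at its lowest located minimum in the gas phase is 13.7 kcal/mol at B3LYP-D3(BJ)/def2-SVP, 18.7 kcal/mol at M06-2X/6-311+G(d,p), 16.4 kcal/mol at PBE0-D3(BJ)/def2-TZVP and 18.9 kcal/mol at ωB97M-V/def2-TZVP. Two of these levels can be set against the level of the geometries. Set against B3LYP-D3(BJ)/def2-SVP, M06-2X/6-311+G(d,p)//B3LYP-D3(BJ)/def2-SVP raises the barrier, counted from the reactant at its lowest located minimum, by 5.0 kcal/mol, both in electronic energy in the gas phase. In the same way, set against B3LYP-D3(BJ)/def2-SVP, PBE0-D3(BJ)/def2-TZVP//B3LYP-D3(BJ)/def2-SVP raises the barrier, counted from the reactant at its lowest located minimum, by 2.7 kcal/mol, both in electronic energy in the gas phase.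

Last come four continuum settings. Going from the gas phase to a conductor-like polarizable continuum model of acetonitrile at B3LYP-D3(BJ)/def2-SVP, in electronic energy, moves the barrier, counted from the reactant at its lowest located minimum, by 1.0 kcal/mol, which counts as about the same, and going from the gas phase to the SMD (solvation model based on density) continuum model of acetonitrile at B3LYP-D3(BJ)/def2-SVP, in electronic energy, moves the barrier, counted from the reactant at its lowest located minimum, by 0.8 kcal/mol, which counts as about the same. For the other solvent, going from the gas phase to a conductor-like polarizable continuum model of toluene at B3LYP-D3(BJ)/def2-SVP, in electronic energy, moves the barrier, counted from the reactant at its lowest located minimum, by 0.5 kcal/mol, which counts as about the same, and going from the gas phase to the SMD (solvation model based on density) continuum model of toluene at B3LYP-D3(BJ)/def2-SVP, in electronic energy, moves the barrier, counted from the reactant at its lowest located minimum, by 0.4 kcal/mol, which counts as about the same.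

Where the step leads remains. It has a reaction energy in electronic energy between the minima at the two ends of the path at ωB97M-V/def2-TZVP//B3LYP-D3(BJ)/def2-SVP in the gas phase that comes to -49.5 kcal/mol. It also has a reaction energy in electronic energy between the minima at the two ends of the path at B3LYP-D3(BJ)/def2-SVP in the gas phase that comes to -54.6 kcal/mol. Its third figure is a reaction energy in electronic energy between the separate, relaxed molecules of the two sides at ωB97M-V/def2-TZVP//B3LYP-D3(BJ)/def2-SVP in the gas phase that comes to -46.1 kcal/mol. The blind forecast of -45.0 kcal/mol for the reaction energy in electronic energy between the separate, relaxed molecules of the two sides at ωB97M-V/def2-TZVP//B3LYP-D3(BJ)/def2-SVP in the gas phase lies 1.1 kcal/mol over the calculated value and counts as a hit.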